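`CC(=O)[C:3]#[N+:8][S-:4].C[N:2]=[CH2:7]`

Let us write up what has to happen: the bonds to be made are C3-C7 and S4-N2, in the reaction `CC(=O)[C:3]#[N+:8][S-:4].C[N:2]=[CH2:7]>>CC(=O)[C:3]1=[N:8][S:4][N:2](C)[CH2:7]1`. The step drawn here, read from left to right, is a 1,3-dipolar cycloaddition of a nitrile sulfide to an imine. This way round is one of two ways in which these two partners could add; calculation alone does not settle which way such partners take in an experiment.

Now the structures, one partner at a time. On the left of the arrow we have `CC(=O)[C:3]#[N+:8][S-:4]`: C3 carries the acetyl group and is triply bonded to N8, N8 bears the positive formal charge, and S4 at the end of the chain bears the negative one. Next to it we write `C[N:2]=[CH2:7]`: N2 carries a methyl group and is doubly bonded to C7, a methylene end.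

Each new bond joins an end of one partner to an end of the other: C3 goes to C7, and S4 goes to N2. C3-N8 drops to a double bond, and C7-N2 drops to a single bond. The nitrogen-sulfur link of the nitrile sulfide stays drawn as a single bond. The result is `CC(=O)[C:3]1=[N:8][S:4][N:2](C)[CH2:7]1`. The product as drawn holds a ring of five atoms, and that ring carries the acetyl group and the methyl group as its two substituents. No formal charge remains in it. Every atom on the left of the arrow appears on the right, so the two partners become one molecule with nothing lost.

What stands open now is the energy along the way, and we take that one question at a time. Two conventions go on the board. Unless something else is named, barriers are counted from the complex of the two partners and given in electronic energy, in the gas phase, at B3LYP-D3(BJ)/def2-SVP. And by bond order is meant the Wiberg bond order in the IAO basis.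

Let us watch the two pairs, C3 with C7 and S4 with N2. At 1% of the stretch of the path in which the bonds change, the electronic energy at B3LYP-D3(BJ)/def2-SVP in the gas phase is 5.7 kcal/mol above the complex of the two partners, with C3-C7 at 2.54 Å (bond order 0.06), S4-N2 at 3.05 Å (0.04).

Where does the transition state lie? The transition state comes at 34% of the stretch of the path in which the bonds change.

How high does the path stand there? The calculation gives a barrier of 11.8 kcal/mol in electronic energy above the complex of the two partners at B3LYP-D3(BJ)/def2-SVP in the gas phase. Beside it stands a barrier of 15.3 kcal/mol in electronic energy above the complex of the two partners at ωB97M-V/def2-TZVP//B3LYP-D3(BJ)/def2-SVP in the gas phase.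

Is this transition state early or late? Early or late is judged here by the bond orders: on average the two forming bonds have come 31% of their way at the transition state (early under 40%, late over 60%), which makes it early; the place on the way, in per cent of the stretch, is a second measure. The path has a single stage.

Now we return to C3-C7 and S4-N2 on the product side of the saddle point. At 76% of the stretch of the path in which the bonds change, the electronic energy at B3LYP-D3(BJ)/def2-SVP in the gas phase is 8.5 kcal/mol below the complex of the two partners, with C3-C7 at 1.55 Å (bond order 0.93), S4-N2 at 2.34 Å (0.70). At 76% of that stretch the path is not yet at its end: the energy there lies 21.9 kcal/mol above the minimum at the product end of the path. The calculation finds a reaction energy that comes to -30.4 kcal/mol in electronic energy between the minima at the two ends of the path at B3LYP-D3(BJ)/def2-SVP in the gas phase. On the same geometries the more reliable ωB97M-V/def2-TZVP gives this step a reaction energy of -43.1 kcal/mol.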